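`COC(=O)c1ccc([C:3](=[O:6])[N:9](C)[SiH3:8])cc1`

What does the silyl shift do when the hydrogen on C3 is replaced by a 4-(methoxycarbonyl)phenyl group?

Let us start with the drawings and take them slowly. The 4-(methoxycarbonyl)phenyl member is `COC(=O)c1ccc([C:3](=[O:6])[N:9](C)[SiH3:8])cc1>>COC(=O)c1ccc(/[C:3]([O:6][SiH3:8])=[N:9]\C)cc1`. In its reactant N9 carries a methyl group and the silyl group, and C3 is double-bonded to O6. The hydrogen member is `C[N:9]([SiH3:8])[CH:3]=[O:6]>>C/[N:9]=[CH:3]/[O:6][SiH3:8]`. It has the same reacting atoms, with a hydrogen on C3 where the ring stood. Reading across the arrow, Si8-N9 breaks and Si8-O6 forms, while N9-C3 rises to a double bond and C3-O6 drops to a single bond. The changed group stands on C3, next to both atoms that trade the silicon; C3 itself forms no bond to silicon and loses none.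

Before any numbers, here is what a forecaster made of these structures. The forecaster pictured a transition state with silicon partly bonded to both N9 and O6 and negative charge spread over those two atoms. It reasoned that a group on C3 able to take up that density should help the transition state beyond the reactant. The forecaster expected the ring to do this by conjugation and the ester group to add to it by pulling density through the ring, but this premise is mistaken: charge on the ends of the allyl-like N9-C3-O6 unit cannot spread by conjugation into a ring on its middle carbon. In the forecaster's picture, the hydrogen member would have nothing of the kind. The forecaster expected some offset from the ring's conjugation with the carbonyl in the reactant. It expected a further offset from the methyl group on N9 being pushed toward the ring. The forecaster concluded that the supposed electronic gain would outweigh these and give the 4-(methoxycarbonyl)phenyl member the lower barrier. It guessed a figure for the gap as well.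

Barriers are counted from the reactant at its lowest located minimum; unless something else is named they are given in electronic energy, in the gas phase, at ωB97M-V/def2-TZVP//B3LYP-D3(BJ)/def2-SVP. On the direction of the effect: the blind forecast that the 4-(methoxycarbonyl)phenyl member would have the lower barrier holds: the barrier in electronic energy above the reactant at its lowest located minimum at ωB97M-V/def2-TZVP//B3LYP-D3(BJ)/def2-SVP in the gas phase for the 4-(methoxycarbonyl)phenyl member, 10.4 kcal/mol, is lower than that for the hydrogen member, 13.9 kcal/mol. The blind forecast of 2.0 kcal/mol for the gap by which the 4-(methoxycarbonyl)phenyl member would lie below the other, both barriers taken in electronic energy above the reactant at its lowest located minimum at ωB97M-V/def2-TZVP//B3LYP-D3(BJ)/def2-SVP in the gas phase, came out 1.5 kcal/mol too small, which counts as a hit. Stated from one member to the other, the barrier in electronic energy above the reactant at its lowest located minimum at ωB97M-V/def2-TZVP//B3LYP-D3(BJ)/def2-SVP in the gas phase of the 4-(methoxycarbonyl)phenyl member lies 3.5 kcal/mol below that of the hydrogen member.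

Now look inside the two transition states, where the two bonds to silicon are the place to begin. By bond order is meant the Wiberg bond order in the IAO basis, by charge the IAO charge, at B3LYP-D3(BJ)/def2-SVP. Along the path, the transition state is central in both members. The two members are about the same in the mean share of their change in bond order that the two forming and breaking bonds have made, the charge on Si8, the charge on N9 and the synchronicity, all at the transition state. At O6, the atom that takes up the silicon, the charge on O6 at the transition state of the hydrogen member, -0.51 e, is more positive than that at the transition state of the 4-(methoxycarbonyl)phenyl member, -0.54 e.

Next, where does the step end? In the calculation, the reaction energy in electronic energy between the separate, relaxed molecules of the two sides at ωB97M-V/def2-TZVP//B3LYP-D3(BJ)/def2-SVP in the gas phase for the hydrogen member, 2.6 kcal/mol, and that for the 4-(methoxycarbonyl)phenyl member, 3.0 kcal/mol, are about the same.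

To close, take a second look at the two barriers: the barrier in electronic energy above the reactant at its lowest located minimum at B3LYP-D3(BJ)/def2-SVP in the gas phase for the hydrogen member, 16.5 kcal/mol, is higher than that for the 4-(methoxycarbonyl)phenyl member, 12.1 kcal/mol.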